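Which bonds does the step `O=c1o[cH:4][cH:1][cH:5][c:3]1Cl.C[C:7]#[C:8]Br>>C[C:7]1=[C:8](Br)[C@H:4]2OC(=O)[C@:3]1(Cl)[CH:5]=[CH:1]2` make and break, what sits at its reacting atoms, and where does it stand in its class? As drawn, from left to right, this step is a Diels-Alder reaction of a 2-pyrone with an alkyne. Two bonds have to be made, C3-C7 and C4-C8, and no bond between two atoms is gone on the product side. C3-C5 drops to a single bond, C1-C4 drops to a single bond, and C5-C1 rises to a double bond. C7-C8 is a triple bond in the alkyne and a double bond in the product. The pyrone is a six-membered ring of five carbons and one oxygen, with a carbonyl group on the carbon next to that oxygen. Its C3 bears chlorine and is bonded to the carbonyl carbon; its C4 bears hydrogen and is bonded to the ring oxygen. In the alkyne, C7 bears a methyl group and C8 bears bromine. The new bonds join the chlorine-bearing carbon to the methyl-bearing carbon, and the bromine-bearing carbon to the carbon on the ring oxygen. The product is a single bicyclic molecule with C3 and C4 as bridgeheads, linked by three two-atom bridges: C5-C1, C7-C8 and the ester unit. Both bridgeheads are drawn as stereocentres. The comparison is of electronic energies in the gas phase; reaction energies are differences between the separate, relaxed molecules of the two sides; both levels are run on one set of geometries, from B3LYP-D3(BJ)/def2-SVP. For this step the calculation gives a reaction energy of -29.8 kcal/mol at B3LYP/def2-SVP and of -40.6 kcal/mol at B3LYP-D3(BJ)/def2-SVP, a shift of -10.8 kcal/mol. Within the class, over 389 counted steps, shifts run from -10.6 kcal/mol to -7.8 kcal/mol in eight cases of ten, with a median of -9.0 kcal/mol; this step is among those counted and lies under that span. Given a further step of the class, the reaction energy at B3LYP-D3(BJ)/def2-SVP is estimated as the one at B3LYP/def2-SVP less 9.0 kcal/mol, usually to within 1.6 kcal/mol, that span's farthest reach from its median; what the margin covers is the shift's spread among the counted steps, not the error of either level. On this step: -29.8 kcal/mol less 9.0 kcal/mol gives -38.8 kcal/mol, where B3LYP-D3(BJ)/def2-SVP gives -40.6 kcal/mol; the two values lie 1.8 kcal/mol apart, outside the margin.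

How often such an estimate holds was counted on some computed cases of the class; for further cases it may hold less often.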